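The forecaster had the drawn structures, the bonds that change, the level, the medium and the question asked, and it saw no number of the calculation. The step on the page is `FC(F)[C:4]#[N+:5][S-:2].CC(C)(C)[C:8]#[CH:6]>>CC(C)(C)[c:8]1[c:4](C(F)F)[n:5][s:2][cH:6]1`. The step drawn here, read from left to right, is a 1,3-dipolar cycloaddition of a nitrile sulfide to an alkyne. Partner A is `FC(F)[C:4]#[N+:5][S-:2]`, which bears S2, C4 and N5, and partner B is `[CH:6]#[C:8]C(C)(C)C`, which bears C6 and C8.

Reading the drawing as any synthetic chemist would, partner A is a chain of S2, N5 and C4, and C4 carries the difluoromethyl group. Partner B has a carbon-carbon triple bond between C6 and C8, with the tert-butyl group on C8 and a hydrogen on C6. Two bonds form, C4-C8 and S2-C6, and a five-membered ring closes through S2, N5, C4, C8 and C6.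

The forecaster reasoned that the step should be strongly exothermic. It concluded that the saddle point should sit early on the path, with both forming bonds still long. The forecaster reasoned that the difluoromethyl group should pull electron density away from C4. It expected the tert-butyl group to enrich the alkyne mildly. The forecaster expected the filled orbital of the alkyne to pair mainly with the empty orbital of the dipole, and it expected the strongest pairing between C4 and C8. That should make C4-C8 the shorter contact. To the forecaster, large and soft sulfur should bond at a greater distance, and that should leave S2-C6 the longer contact. The forecaster judged the dipole to be very reactive and let that guide its figure for the barrier. It ended with one barrier, two lengths and an early saddle point.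

Now for what the calculation says, starting with the energies. Unless something else is named, an energy here is an electronic energy at ωB97M-V/def2-TZVP on geometries from B3LYP-D3(BJ)/def2-SVP in the gas phase, and a barrier is counted from the separated molecules. Across the whole step, from the two starting molecules to the finished ring, the calculation has a reaction energy in electronic energy between the separate, relaxed molecules of the two sides at ωB97M-V/def2-TZVP//B3LYP-D3(BJ)/def2-SVP in the gas phase that comes to -92.8 kcal/mol.

How high is the climb to get there? The barrier in electronic energy above the separated molecules in the gas phase, always with the saddle point and the minima on both sides as optimised at B3LYP-D3(BJ)/def2-SVP, comes to 5.9 kcal/mol at B3LYP-D3(BJ)/def2-SVP, 12.3 kcal/mol at M06-2X/6-311+G(d,p), 13.8 kcal/mol at M06-2X/def2-TZVP, 13.9 kcal/mol at ωB97X-D/def2-TZVP and 11.8 kcal/mol at ωB97M-V/def2-TZVP. The blind forecast of 11.0 kcal/mol for the barrier in electronic energy above the separated molecules at ωB97M-V/def2-TZVP//B3LYP-D3(BJ)/def2-SVP in the gas phase came out 0.8 kcal/mol too low, which counts as a hit.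

The climb splits into the cost of bending each partner out of its relaxed shape and the energy the two get back from each other. The 12.7 kcal/mol of electronic energy to distort partner A, the 10.8 kcal/mol of electronic energy to distort partner B and the electronic interaction energy of -17.6 kcal/mol between them add up to the barrier of 5.9 kcal/mol in electronic energy above the separated molecules at B3LYP-D3(BJ)/def2-SVP in the gas phase.

What does a surrounding medium do to the climb? Two media give a first answer. Going from the gas phase to the SMD (solvation model based on density) continuum model of toluene at B3LYP-D3(BJ)/def2-SVP, in electronic energy, raises the barrier, counted from the separated molecules, by 2.4 kcal/mol. Going from the gas phase to the SMD (solvation model based on density) continuum model of acetonitrile at B3LYP-D3(BJ)/def2-SVP, in electronic energy, raises the barrier, counted from the separated molecules, by 3.3 kcal/mol.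

Next comes the geometry of the saddle point, one new bond at a time. The optimised structure has C4-C8 at 2.49 Å at the transition state, against C4-C8 at 1.45 Å at the product end of the path. The blind forecast of 2.25 Å for C4-C8 at the transition state came out 0.24 Å too short.

The bond to sulfur is the other contact to check. Here the calculation has S2-C6 at 2.64 Å, against S2-C6 at 1.72 Å at the product end of the path. On this contact, the blind forecast of 2.55 Å for S2-C6 at the transition state came out 0.09 Å too short, which counts as a hit.

Lengths are one yardstick, and one more comes in here: by bond order is meant the Wiberg bond order in the IAO basis, by charge the IAO charge, at B3LYP-D3(BJ)/def2-SVP. For the two new bonds, the bond order of C4-C8 at the transition state, 0.22, and that of S2-C6, 0.24, are about the same. The two bonds of the old framework stand at a bond order of 2.14 for C4-N5 at the transition state and a bond order of 2.62 for C8-C6. In terms of progress, C4-C8 has covered 18% of the way to its product bond order, and S2-C6 has covered 20% of the way to its product bond order. S2-C6 and C4-C8 are about equally far along at the transition state, with a synchronicity of 0.95 at the transition state. On average the two forming bonds stand at 19% of their change in bond order at the transition state. Along the path the bonds change in one stage. As for where the saddle point sits on the path, the blind forecast that the transition state would be early holds: this is an early transition state.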